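Nothing is made or broken in this step: every bond stays in place, the pyrimidinone keeps its fused saturated ring, the sulfur keeps its acetamide tail out to the quinoxaline, and one drawing serves for both ends. Here is the molecule: `C1CCc2[c:11]([n:7]([c:2]([S:3][CH2:6]C(Nc3ccc4c(c3)nccn4)=O)nc2C1)-[c:5]1[c:1]([O:9]C)ccc[cH:4]1)=[O:8]`. Only one bond concerns us, N7-C5, which joins the ring nitrogen of the pyrimidinone to the methoxyphenyl ring. The step is a turn around the bond that joins two aromatic rings, by way of the flat form. Of the four atoms beside the axis, C1 bears a methoxy group, C4 bears a hydrogen, C2 bears a sulfur substituent and C11 bears a carbonyl oxygen. A neural network potential named OrbMol v2 provided energies and geometries.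

Working from the drawing alone, the forecaster first noted that both neighbours of N7 carried something bulky, while the aryl ring had one occupied ortho position and one free one. The rings were judged to start nearly perpendicular, avoiding trouble on both sides at little cost in conjugation, as the nitrogen lone pair was already tied up in the amide-like ring. The uneven methoxy and sulfur sides were taken to tilt that arrangement a little. The flat form in question was rated the easier of the pair, as methoxy against sulfur would have been far worse. It still looked costly to the forecaster, with O9 pressed on O8 and nothing around to screen them, and with H4 jammed against sulfur, whose long bond to C2 gave only partial relief. Splayed exocyclic bonds, a bend of N7-C5 out of plane, a sulfur chain turning away and a methoxy methyl pointing off the carbonyl were all expected to help. On that reasoning the forecaster brought the barrier down from severe to moderately high.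

Here is what the calculation found. At the top of the barrier C2 faces C4 and C11 faces C1. The twist about N7-C5 is about 70° in the starting form, 9° at the top of the barrier and about 85° in the final form. On the twist at the start the forecaster named 83°, which is about 13° too wide. Where C2 passes C4, S3···H4 closes to 2.40 Å at the top of the barrier, and where C11 passes C1, O8···O9 closes to 2.53 Å at the top of the barrier. The angle N7-C5-C1 runs from 119° through 125° at the top of the barrier to 119°. The torsion C2-N7-C5-C1 is 173° at the top of the barrier. Look next at the substituents. O9-C1 turns as well on the way, and the group joined through C2-S3 turns as well. The torsion N7-C2-S3-C6 measures -154° at the top of the barrier. A second flat form, C2 beside C1, was left out. Everything that follows belongs to the passage described above. Values are gas-phase electronic energy, counted from the starting minimum. The route carries a climb of 33.6 kcal/mol to the saddle point. The path began from one initial conformer. For the barrier the forecast stood at 21.0 kcal/mol, 12.6 kcal/mol too low. The step ends 1.9 kcal/mol above its start, and the final form faces a barrier of 31.7 kcal/mol for the way back. The potential stands in for ωB97M-V with def2-TZVPD.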